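`CC(=O)[CH:2]=[N+:6]=[N-:8].C/[CH:5]=[N:1]/C`

Two bonds have to be made here, C2-C5 and N8-N1, and no bond breaks outright as drawn: `CC(=O)[CH:2]=[N+:6]=[N-:8].C/[CH:5]=[N:1]/C>>CC(=O)[C@@H:2]1[N:6]=[N:8][N:1](C)[C@H:5]1C`. The step drawn here, read from left to right, is a 1,3-dipolar cycloaddition of a diazo compound to an imine.

Take the partners one at a time. In `CC(=O)[CH:2]=[N+:6]=[N-:8]`, C2 carries a hydrogen and the carbonyl group and is double-bonded to N6, which bears a positive formal charge, and N6 is joined to N8, which bears a negative one. In `C/[CH:5]=[N:1]/C`, C5 carries a hydrogen and a methyl group, N1 carries the other methyl group, and C5 and N1 share a double bond. With C2 tied to C5 and N8 tied to N1, the new ring runs C2, N6, N8, N1, C5: five atoms. C2-N6 drops to a single bond, C5-N1 drops to a single bond, and the drawing keeps a double bond between N6 and N8 and has lost both formal charges.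

Anyone weighing this step for a synthesis wants to know how hard it is and what it pays back, and I take the questions one at a time. What follows is electronic energy at B3LYP-D3(BJ)/def2-SVP in the gas phase wherever nothing else is named, with each barrier counted from the complex of the two partners. The bond orders are of Wiberg's kind, in the IAO basis.

Where does the transition state lie? The transition state comes at 40% of the stretch of the path in which the bonds change. In the calculated transition state the reacting atoms form a ring of five atoms, and the structure is s-trans: the carbonyl group on C2 has its oxygen on the side of its bond to C2 away from the double bond C2-N6.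

How high is the climb to that point? The calculation gives a barrier of 28.1 kcal/mol in electronic energy above the complex of the two partners at B3LYP-D3(BJ)/def2-SVP in the gas phase. Beside it stands a barrier of 29.4 kcal/mol in electronic energy above the complex of the two partners at ωB97M-V/def2-TZVP//B3LYP-D3(BJ)/def2-SVP in the gas phase.

How far have the forming bonds C2-C5 and N8-N1 come at the transition state? The two forming bonds have made 39% of their change in bond order at the transition state, on average: by that measure (under 40% early, over 60% late) it is early; where it lies on the way, in per cent of the stretch, is another measure. The path runs in one stage.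

Now look at the atoms C2 and C5, and N8 and N1, at the transition state: 40% into the stretch of the path in which the bonds change, the electronic energy at B3LYP-D3(BJ)/def2-SVP in the gas phase stands at 28.1 kcal/mol above the complex of the two partners; C2-C5 is 2.07 Å long (bond order 0.45), N8-N1 is 2.07 Å long (0.39). Then take the same two bonds, C2-C5 and N8-N1: 99% into that stretch the energy stands at -4.1 kcal/mol; C2-C5 is 1.55 Å long (bond order 0.96), N8-N1 is 1.40 Å long (1.09). At 99% of that stretch the path is not yet at its end: the energy there lies 9.9 kcal/mol above the minimum at the product end of the path. The step has a reaction energy in electronic energy between the minima at the two ends of the path at B3LYP-D3(BJ)/def2-SVP in the gas phase that comes to -14.0 kcal/mol.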